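A: The bonds to make and break can be read off `CC[C:9](=O)[O:2]/[CH:4]=[N:6]/c1cccc(Cl)c1>>CC[C:9](=O)[N:6](c1cccc(Cl)c1)[CH:4]=[O:2]`: N6-C9 forms and O2-C9 breaks. As drawn, from left to right, this step is a Mumm rearrangement.

B: So C9, the carbonyl carbon of the propanoyl group, ends up on N6, which also keeps its chlorophenyl ring and C4. C4-O2 rises to a double bond and C4-N6 drops to a single bond. How high is the saddle point between these two structures, and does that height depend on the kind of energy we quote? From which minimum is it counted? Where does the step end relative to its start?

A: Take the convention first. The level is ωB97M-V/def2-TZVP//B3LYP-D3(BJ)/def2-SVP in the gas phase, the energies are given in electronic energy and a barrier is counted from the reactant at its lowest located minimum, unless something else is named. The climb to the saddle point comes out as a 24.4 kcal/mol barrier at ωB97M-V/def2-TZVP//B3LYP-D3(BJ)/def2-SVP in the gas phase, in electronic energy, above the reactant at its lowest located minimum.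

B: That is the bare electronic number. What does each further term do to it, one kind of energy after another?

A: Next comes a 23.7 kcal/mol barrier at ωB97M-V/def2-TZVP//B3LYP-D3(BJ)/def2-SVP in the gas phase, in electronic energy with zero-point energy, above the reactant at its lowest located minimum.

B: And the enthalpy of activation?

A: The enthalpy of activation is the difference in enthalpy between the saddle point and the reactant, and it carries vibrational and thermal terms beside the electronic energy. For this step the calculation reports a 23.3 kcal/mol barrier at ωB97M-V/def2-TZVP//B3LYP-D3(BJ)/def2-SVP in the gas phase, in enthalpy, above the reactant at its lowest located minimum.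

B: Free energy is the next kind. Where does the barrier stand with vibrations treated as harmonic?

A: There the saddle point stands at a 24.5 kcal/mol barrier at ωB97M-V/def2-TZVP//B3LYP-D3(BJ)/def2-SVP in the gas phase, in free energy (harmonic, 1 atm), above the reactant at its lowest located minimum.

B: And once the low modes get their own treatment?

A: That treatment yields a 24.3 kcal/mol barrier at ωB97M-V/def2-TZVP//B3LYP-D3(BJ)/def2-SVP in the gas phase, in free energy (low modes after Grimme, 1 atm), above the reactant at its lowest located minimum.

B: One kind remains, the standard state. What happens when it is exchanged?

A: With the harmonic treatment, the other standard state brings a 24.5 kcal/mol barrier at ωB97M-V/def2-TZVP//B3LYP-D3(BJ)/def2-SVP in the gas phase, in free energy (harmonic, 1 M), above the reactant at its lowest located minimum. With the low modes treated, it brings a 24.3 kcal/mol barrier at ωB97M-V/def2-TZVP//B3LYP-D3(BJ)/def2-SVP in the gas phase, in free energy (low modes after Grimme, 1 M), above the reactant at its lowest located minimum.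

B: Now the starting point. The drawn reactant is a single molecule, so the count starts from that molecule alone. Is there a second starting point?

A: The minimum at the reactant end of the path is a starting point of its own. That zero carries a 20.0 kcal/mol barrier at ωB97M-V/def2-TZVP//B3LYP-D3(BJ)/def2-SVP in the gas phase, in electronic energy, above the minimum at the reactant end of the path.

B: And where does the step lead?

A: It ends with a -14.0 kcal/mol reaction energy at ωB97M-V/def2-TZVP//B3LYP-D3(BJ)/def2-SVP in the gas phase, in electronic energy, between the minima at the two ends of the path.

B: A second calculation gives a -16.0 kcal/mol reaction energy at B3LYP-D3(BJ)/def2-SVP in the gas phase, in electronic energy, between the minima at the two ends of the path.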